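I begin with the frontier orbital energies of the two molecules in `C/[CH:1]=[CH:2]/[CH:4]=[CH2:5].C[C:3](C)=[CH:6]C(=O)C(F)(F)F>>C[C@H:1]1[CH:2]=[CH:4][CH2:5][C:3](C)(C)[C@@H:6]1C(=O)C(F)(F)F`. Partner A is `[CH2:5]=[CH:4]/[CH:2]=[CH:1]/C`, which bears C1, C2, C4 and C5, and partner B is `C[C:3](C)=[CH:6]C(=O)C(F)(F)F`, which bears C3 and C6. One convention goes down now: unless the sentence names something else, read every energy as enthalpy at ωB97M-V/def2-TZVP on geometries from B3LYP-D3(BJ)/def2-SVP in the gas phase and every barrier as measured from the separated molecules. Partner A has the HOMO of partner A at -6.2 eV at B3LYP-D3(BJ)/def2-SVP and the LUMO of partner A at -0.8 eV at B3LYP-D3(BJ)/def2-SVP. Partner B has the HOMO of partner B at -7.5 eV at B3LYP-D3(BJ)/def2-SVP and the LUMO of partner B at -2.3 eV at B3LYP-D3(BJ)/def2-SVP. I pair each filled orbital with the empty one across. Which pairing is the closer? The gap from the HOMO of partner A to the LUMO of partner B at B3LYP-D3(BJ)/def2-SVP, 3.9 eV, is smaller than the gap from the HOMO of partner B to the LUMO of partner A at B3LYP-D3(BJ)/def2-SVP, 6.7 eV. I note that and go to the bonds.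

The step drawn here, read from left to right, is a Diels-Alder reaction.

Two bonds must form: C5-C3 and C1-C6. I read the atoms one by one. C5 is a methylene end. C1 carries a methyl group. C3 carries two methyl groups. C6 carries the trifluoroacetyl group and one hydrogen. In the drawn product, C2-C1, C5-C4 and C3-C6 drop to single bonds, and C4-C2 rises to a double bond. The new ring has six carbons. Three questions are open. Do the new bonds grow in one stage? Which of them moves first? How high is the climb?

Now the saddle point. The reacting atoms form a ring of six atoms there, in an exo shape, with the carbonyl of the trifluoroacetyl group s-cis to the reacting C3-C6 double bond. The optimised structure has 1.96 Å for C5-C3 and 2.78 Å for C1-C6 at the transition state. I set those beside the finished bonds, with a C5-C3 distance of 1.54 Å at the product end of the path and a C1-C6 distance of 1.56 Å. That takes me to the first question. Along the path the bonds change in one stage. To say how far each bond has come, I fix the terms: the bond orders are of Wiberg's kind, in the IAO basis and the charges are IAO charges, at B3LYP-D3(BJ)/def2-SVP. The bond order of C5-C3 at the transition state, 0.52, is larger than that of C1-C6, 0.18. As a share of the way, C5-C3 has covered 53% of the way to its product bond order at the transition state, and C1-C6 has covered 18% of the way to its product bond order. As for the sequence, along the path C5-C3 changes before C1-C6. Where does the saddle point lie on the path? This is an early transition state, and the two forming bonds have made 36% of their change in bond order on average at the transition state.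

What does it cost to bend each partner into this shape? The electronic distortion energy of partner A at B3LYP-D3(BJ)/def2-SVP in the gas phase, 16.8 kcal/mol, is smaller than that of partner B, 21.5 kcal/mol. Once bent, the two partners meet with an electronic interaction energy of -26.4 kcal/mol between the two distorted partners at the transition state at B3LYP-D3(BJ)/def2-SVP in the gas phase. Now the height. The calculation gives a 20.6 kcal/mol barrier at ωB97M-V/def2-TZVP//B3LYP-D3(BJ)/def2-SVP in the gas phase, in enthalpy, above the separated molecules. Where does the step end? It ends at a reaction energy of -37.0 kcal/mol at ωB97M-V/def2-TZVP//B3LYP-D3(BJ)/def2-SVP in the gas phase, in enthalpy, between the separate, relaxed molecules of the two sides.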